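Notes to self, one cycloaddition, forecast against calculation.

On seeing the structures, the forecaster thought of a dipolar cycloaddition in which a three-atom unit adds across an alkene. What the drawing shows: `Cl[C:7]#[N+:6][O-:5].CC[C:9](C)=[CH2:2]>>CC[C@:9]1(C)[O:5][N:6]=[C:7](Cl)[CH2:2]1`. The chlorine sits on C7, and C7, N6 and O5 form a chain with formal charges on N6 and O5. The alkene carbon C2 is a methylene end, while C9 carries a methyl and an ethyl group. C7-C2 forms and O5-C9 forms, so a five-membered ring closes in the product. In that ring C9 has four non-hydrogen neighbours.

Now the reasoning, kept brief. The forecaster reasoned that the carbon-carbon contact at the methylene end should be the tighter one at the saddle point. It thought the oxygen-carbon contact would be slowed by the two alkyl groups on the inner alkene carbon, and it expected this kind of bond to be the laggard in such additions anyway. On the barrier, the forecaster argued that additions of this dipole type to simple alkyl alkenes should cost little. It reasoned that the chlorine should make the dipole more electrophilic, which it thought would help with this alkene. It also expected the two alkyl groups and the building of a quaternary centre to add cost. On the look of the saddle point, the forecaster reasoned that turning two pi bonds into two sigma bonds and a ring should release much energy. From that it expected long forming bonds and reactant geometries that would be only slightly bent.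

On to the calculation. Names to begin with: partner A is `[O-:5][N+:6]#[C:7]Cl`, which bears O5, N6 and C7, and partner B is `[CH2:2]=[C:9](C)CC`, which bears C2 and C9. About the course of the path, the path has a single stage, and at the saddle point the reacting atoms form a ring of five atoms, with a single imaginary frequency of 341i cm-1.

Geometry next. The optimised saddle point has C7-C2 measuring 2.30 Å at the transition state. The forecast of 2.15 Å for C7-C2 is 0.15 Å shorter than the calculated value and counts as a hit. For reference, the finished ring shows C7-C2 measuring 1.50 Å at the product end of the path. The other new contact appears as O5-C9 measuring 2.55 Å at the transition state. On that oxygen-carbon distance, the forecast of 2.45 Å for O5-C9 is 0.10 Å shorter than the calculated value and counts as a hit. In the product I find O5-C9 measuring 1.48 Å at the product end of the path.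

Then the question of how the electrons have moved. A convention is needed here: the charges are IAO charges and the bond orders are of Wiberg's kind, in the IAO basis, at B3LYP-D3(BJ)/def2-SVP. For the new bonds, the bond order of C7-C2 at the transition state, 0.23, is larger than that of O5-C9, 0.14. The old bonds show C7-N6 with a bond order of 2.08 at the transition state, C2-C9 with a bond order of 1.68 and O5-N6 with a bond order of 1.41. As a measure of progress, the two forming bonds have made 19% of their change in bond order on average. Regarding the position of the saddle point, the blind forecast that the transition state would be early holds: this is an early transition state.

Charge flow between the fragments is worth a line: partner A has taken up 0.08 e of charge at the transition state. The frontier orbitals can be set beside this, where the gap from the HOMO of partner A to the LUMO of partner B at B3LYP-D3(BJ)/def2-SVP, 7.7 eV, is larger than the gap from the HOMO of partner B to the LUMO of partner A at B3LYP-D3(BJ)/def2-SVP, 6.1 eV.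

Finally the energies. The convention for them: the level is B3LYP-D3(BJ)/def2-TZVP//B3LYP-D3(BJ)/def2-SVP in the gas phase and the energies are given in electronic energy, unless something else is named; a barrier is counted from the separated molecules. For the whole reaction the computed result is a -53.2 kcal/mol reaction energy in electronic energy between the separate, relaxed molecules of the two sides at B3LYP-D3(BJ)/def2-TZVP//B3LYP-D3(BJ)/def2-SVP in the gas phase. The split of the barrier is available at the level of the geometry: the 11.9 kcal/mol of electronic energy to distort partner A, the 3.1 kcal/mol of electronic energy to distort partner B and the electronic interaction energy of -11.5 kcal/mol between them add up to the barrier of 3.5 kcal/mol in electronic energy above the separated molecules at B3LYP-D3(BJ)/def2-SVP in the gas phase. With the bigger basis set the climb comes out as a barrier of 5.7 kcal/mol in electronic energy above the separated molecules at B3LYP-D3(BJ)/def2-TZVP//B3LYP-D3(BJ)/def2-SVP in the gas phase. The blind forecast of 12.0 kcal/mol for the barrier in electronic energy above the separated molecules at B3LYP-D3(BJ)/def2-TZVP//B3LYP-D3(BJ)/def2-SVP in the gas phase lies 6.3 kcal/mol over the calculated value. This step's reaction energy is better taken from ωB97M-V/def2-TZVP, which on the same geometries gives -64.4 kcal/mol.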